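In the reaction `COC(=O)[C:6]1=[CH:4][C@H:2]2C[C@@](C)([N+](=O)[O-])[C@@H:9]1[O:3][C:7]2=O>>COC(=O)[C:6]1=[CH:9][C@](C)([N+](=O)[O-])C[CH:2]=[CH:4]1.O=[C:7]=[O:3]`, a methyl ester group sits on C6, which stands in a carbon-carbon double bond with C4. C4 bears one hydrogen, and C2 and C9 bear one hydrogen each; C2 lies next to C4, and C9 lies next to C6. A ring carbon next to C9 bears a methyl group and a nitro group, and a methylene group joins that carbon to C2. The carbon ring of the reactant has six atoms. C2 and C9 are also linked across that ring through C7 and O3: C7 is a carbonyl carbon attached to C2, and O3 joins it to C9. The step removes this link as one molecule. C2-C7 breaks and C9-O3 breaks, which frees C7, O3 and the carbonyl oxygen as carbon dioxide, in which O3-C7 rises to a double bond. In the remaining ring, C2-C4 rises to a double bond, C6-C9 rises to a double bond, and C4-C6 drops to a single bond. C2 and C9 now bear only a hydrogen beside their ring bonds. A card (the numbers of one class's reactions, counted together) of this reaction's class rests on 30 reactions that we have computed ourselves; each is, as drawn, a retro-Diels-Alder loss of carbon dioxide from the bicyclic adduct of a 2-pyrone and an alkene; without exception they start from the adduct of 2-pyrone or methyl 2-pyrone-5-carboxylate and a 1,1-disubstituted alkene. A barrier counts from the minimum at the reactant end of the path; all energies are electronic, at ωB97M-V/def2-TZVP//B3LYP-D3(BJ)/def2-SVP in the gas phase. The card's barriers have a median of 38.0 kcal/mol; eight of ten lie between 35.9 kcal/mol and 39.7 kcal/mol. On its own members, one left out at a time, the card's estimate errs by 1.2 kcal/mol on the mean and stays within two kcal/mol for 80% of them. Made without this reaction, the estimate is 37.9 kcal/mol. Calculated, this reaction's barrier is 39.8 kcal/mol. Held against the range that eight in ten of the card's barriers fill, this barrier lies at its upper edge, within 0.1 kcal/mol of that end. The estimate missed by 1.9 kcal/mol, too low; that is larger than the card's mean error of 1.2 kcal/mol. At the saddle point, C2-C7: between 1.77 Å and 1.84 Å in eight of ten of the card's reactions, 1.81 Å by the card's estimate, 1.82 Å in the calculation; C9-O3: between 2.11 Å and 2.23 Å in eight of ten of the card's reactions, 2.16 Å by the card's estimate, 2.14 Å in the calculation.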